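Let us put the two molecules on the board and read what sits where. In `COC=[C:4]=[O:2]` the methoxy group stands on the terminal carbon, the neighbour of C4, and C4 itself carries O2 through a double bond. In `C[C:7](Cl)=[C:3]=O` the terminal carbon is C7, which bears a methyl group and a chlorine atom, and C7 is double-bonded to C3, which carries the other oxygen. Both partners are open chains. Four atoms matter to us: C4 and O2 in one partner, C7 and C3 in the other.

As drawn, from left to right, this step is a [2+2] cycloaddition of two ketenes to a 4-alkylidene beta-lactone (the diketene type).

The drawn product holds a four-membered ring. We walk around it and meet C4, O2, C3 and C7, in that order, with the methoxy-bearing carbon doubly bonded to C4 outside the ring and a carbonyl group on C3. C7 keeps its methyl group and its chlorine atom. The new bonds are C7-C4 and C3-O2, and C7-C3 and C4-O2 each drop to a single bond.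

What should we make of that from the structures alone? The forecaster reasoned that the two partners would meet in no balanced, symmetric way. The forecaster argued that the central carbon of a ketene should be strongly electrophilic and that the terminal carbon of the partner should be nucleophilic. C7 would then attack C4 as the opening event. That attack should make O2 enolate-like, and it should make C3 acylium-like. The forecaster pictured O2 falling onto C3 almost without resistance. The forecaster concluded that C7-C4 would form clearly before C3-O2. The path was expected to run in two stages through a single transition state, with the second bond trailing the first. The forecaster thought that the substituents would push the barrier up. The methoxy group should make C4 a poorer electrophile, and the chlorine on C7 should make that carbon a weaker nucleophile. The transition state was expected to be central.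

Now we walk the path from the reactant end. At each place we mark we read two things, the energy and the state of the two new bonds. Two conventions go on the board with it. Barriers are counted from the complex of the two partners; unless something else is named they are given in electronic energy, in the gas phase, at B3LYP-D3(BJ)/def2-SVP. The bond orders are of Wiberg's kind, in the IAO basis.

Where on the path does the saddle point lie? The transition state comes at 31% of the stretch of the path in which the bonds change. What do C7-C4 and C3-O2 look like at that place? At 31% of the stretch of the path in which the bonds change the electronic energy at B3LYP-D3(BJ)/def2-SVP in the gas phase is 18.3 kcal/mol above the complex of the two partners, with C7-C4 at 1.90 Å (bond order 0.46), C3-O2 at 2.39 Å (0.11). How high is that climb, counted as a barrier? The climb comes out as an 18.3 kcal/mol barrier in electronic energy above the complex of the two partners at B3LYP-D3(BJ)/def2-SVP in the gas phase. Right beside it we write an 18.5 kcal/mol barrier in electronic energy above the complex of the two partners at ωB97M-V/def2-TZVP//B3LYP-D3(BJ)/def2-SVP in the gas phase. As for the height, the blind forecast of 26.0 kcal/mol for the barrier in electronic energy above the complex of the two partners at B3LYP-D3(BJ)/def2-SVP in the gas phase came out 7.7 kcal/mol too high.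

Which of the two bonds has come further at the saddle point? At the transition state, C7-C4 is further along than C3-O2. The blind forecast that the transition state would be central does not hold: judged by how far the bond changes have come, the transition state is early.

Next we mark the place where each bond passes the middle of its change. C7-C4 is half changed at 33% of the stretch of the path in which the bonds change, and C3-O2 is half changed at 63% of that stretch. And the sequence of the two? The blind forecast that C7-C4 would change before C3-O2 along the path holds: along the path C7-C4 changes before C3-O2. Now the shape of the path as a whole: the forecast that the path would run in two stages does not hold: the path has a single stage.

What do C7-C4 and C3-O2 look like at the next place we mark? At 74% of the stretch of the path in which the bonds change the electronic energy at B3LYP-D3(BJ)/def2-SVP in the gas phase is 8.1 kcal/mol below the complex of the two partners, with C7-C4 at 1.54 Å (bond order 0.91), C3-O2 at 1.70 Å (0.66). The point at 74% of that stretch is not the path's end: its energy stands 28.4 kcal/mol above the minimum at the product end of the path. The calculation gives a reaction energy of -36.5 kcal/mol in electronic energy between the minima at the two ends of the path at B3LYP-D3(BJ)/def2-SVP in the gas phase.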